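`O[N:7]([OH:2])[CH2:8][NH2:5]`

N7 bears two hydroxyl groups, one of them the O2 hydroxyl, and it is bonded to the methylene carbon C8. C8 carries the amino group of N5, so the two groups that trade places sit on neighbouring atoms. The reaction as drawn is `O[N:7]([OH:2])[CH2:8][NH2:5]>>O[N:7]([NH2:5])[CH2:8][OH:2]`. Read from the two sides, N7-O2 and C8-N5 break, while N7-N5 and C8-O2 form. The amino group ends up on N7 and the O2 hydroxyl on C8. The other hydroxyl stays on N7 on both sides. At the transition state the reacting atoms form a ring of four atoms.

What should such an exchange cost, and how should it run? The forecaster reasoned that a ring of four atoms would force poor orbital overlap and make the exchange costly. It thought that the lone pairs of the hydroxyl and amino groups would offer only limited help. The forecaster expected the ring to start opening at N7-O2 as its weakest bond. O2 should then swing toward C8 and bond there while C8 still held N5, so that C8-O2 would change before C8-N5. N5 would then close onto N7 as C8-N5 finally gave way. The forecaster pictured two stages on the way through one transition state: a hydroxyl shift and then an amino shift. It reasoned that the overall energy change should be modest for two neutral saturated ends, and that the transition state should lie near the middle of the path.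

What follows is electronic energy at B3LYP-D3(BJ)/def2-SVP in the gas phase wherever nothing else is named, with each barrier counted from the minimum at the reactant end of the path. The charges are IAO charges and the bond orders are of Wiberg's kind, in the IAO basis.

How do N7-N5, C8-O2, C8-N5 and N7-O2 stand near the start of the stretch? At 3% of the stretch of the path in which the bonds change the electronic energy at B3LYP-D3(BJ)/def2-SVP in the gas phase is 23.7 kcal/mol above the minimum at the reactant end of the path, with N7-N5 at 2.34 Å (bond order 0.07), C8-O2 at 2.26 Å (0.02), C8-N5 at 1.43 Å (1.04), N7-O2 at 1.76 Å (0.81).

Where does the transition state lie? The transition state comes at 49% of the stretch of the path in which the bonds change. The blind forecast that the transition state would be central holds: the four forming and breaking bonds have made 50% of their change in bond order at the transition state, on average: by that measure (under 40% early, over 60% late) it is central; where it lies on the way, in per cent of the stretch, is another measure.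

How high is the transition state? For the climb the calculation gives a barrier of 88.3 kcal/mol in electronic energy above the minimum at the reactant end of the path at ωB97M-V/def2-TZVP//B3LYP-D3(BJ)/def2-SVP in the gas phase. On the path itself the climb comes out as a barrier of 83.3 kcal/mol in electronic energy above the minimum at the reactant end of the path at B3LYP-D3(BJ)/def2-SVP in the gas phase. The blind forecast of 44.0 kcal/mol for the barrier in electronic energy above the minimum at the reactant end of the path at B3LYP-D3(BJ)/def2-SVP in the gas phase was 39.3 kcal/mol too low.

How do the two forming bonds, N7-N5 and C8-O2, compare at the transition state? At the transition state, N7-N5 and C8-O2 are about equally far along.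

Now the same four bonds once more, N7-N5, C8-O2, C8-N5 and N7-O2, at the next point of the path. At 50% of the stretch of the path in which the bonds change the electronic energy at B3LYP-D3(BJ)/def2-SVP in the gas phase is 83.2 kcal/mol above the minimum at the reactant end of the path, with N7-N5 at 2.06 Å (bond order 0.45), C8-O2 at 1.88 Å (0.41), C8-N5 at 1.84 Å (0.45), N7-O2 at 2.13 Å (0.28). At 50% of that stretch the path is not yet at its end: the energy there lies 94.5 kcal/mol above the minimum at the product end of the path. The calculation reports a reaction energy of -11.3 kcal/mol in electronic energy between the minima at the two ends of the path at B3LYP-D3(BJ)/def2-SVP in the gas phase.

Do the four bonds change in one sweep or in separate phases? The blind forecast that the path would run in two stages does not hold: along the path the bonds change in one stage.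

On the sequence at the carbon, the forecast that C8-O2 would change before C8-N5 along the path has the numbers leaning against it: the bond orders at the middle of the stretch put C8-N5 ahead, though it does not lead by enough on every measure for a firm call.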